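In the dipole `Br[C:8]#[N+:7][O-:4]` a bromine atom sits on C8, which is joined through N7 to the negatively charged O4. In the enone `O=C1CCC[C:9](Cl)=[CH:5]1` a six-membered ring holds the double bond C9-C5; C9 carries the chlorine atom, and C5 carries one hydrogen and stands next to the carbonyl carbon. The product `O=C1CCC[C@@:9]2(Cl)[C:8](Br)=[N:7][O:4][C@@H:5]12` shows what has to happen. C8-C9 forms and O4-C5 forms, C9-C5 drops to a single bond, and C8-N7 drops to a double bond. At the transition state the reacting atoms form a ring of five atoms.

From the structures, the forecaster expected both new bonds to close in one transition state. The forecaster reasoned that the chlorine on C9, which becomes a quaternary centre, should add to the barrier. It reasoned that the conjugation of ketone and alkene would be given up, and that this should cost something in barrier and in reaction energy alike. The forecaster thought that the bromine on C8 would help the interaction with the enone without changing much. The reaction energy was expected to be strongly negative, since the forecaster argued that two pi bonds would be traded for two sigma bonds in a comfortable new ring.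

A convention is needed before any height is quoted: barriers are counted from the separated molecules; unless something else is named they are given in electronic energy, in the gas phase, at ωB97M-V/def2-TZVP//B3LYP-D3(BJ)/def2-SVP. For this saddle point the calculation finds a barrier in electronic energy above the separated molecules at ωB97M-V/def2-TZVP//B3LYP-D3(BJ)/def2-SVP in the gas phase that comes to 16.6 kcal/mol. The blind forecast of 14.0 kcal/mol for the barrier in electronic energy above the separated molecules at ωB97M-V/def2-TZVP//B3LYP-D3(BJ)/def2-SVP in the gas phase was 2.6 kcal/mol too low. On the energy of the whole step, the blind forecast of -40.0 kcal/mol for the reaction energy in electronic energy between the separate, relaxed molecules of the two sides at ωB97M-V/def2-TZVP//B3LYP-D3(BJ)/def2-SVP in the gas phase was 8.0 kcal/mol too high.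

The same saddle point yields other values as the kind of energy is changed. With the vibrational ground level included, going from electronic energy to electronic energy with zero-point energy at B3LYP-D3(BJ)/def2-SVP in the gas phase moves the barrier, counted from the separated molecules, by 0.4 kcal/mol, which counts as about the same. With the thermal terms of the enthalpy, going from electronic energy to enthalpy at B3LYP-D3(BJ)/def2-SVP in the gas phase moves the barrier, counted from the separated molecules, by 0.2 kcal/mol, which counts as about the same. Then comes the thermal and entropic part: going from electronic energy to free energy (harmonic, 1 atm) at B3LYP-D3(BJ)/def2-SVP in the gas phase raises the barrier, counted from the separated molecules, by 13.0 kcal/mol. The computed result is a barrier in free energy (harmonic, 1 atm) above the separated molecules at ωB97M-V/def2-TZVP//B3LYP-D3(BJ)/def2-SVP in the gas phase that comes to 29.7 kcal/mol. The standard state of a free energy for dissolved species is a fixed concentration of one mole per litre for every species, in place of a fixed gas pressure. On that basis the step has a barrier in free energy (harmonic, 1 M) above the separated molecules at ωB97M-V/def2-TZVP//B3LYP-D3(BJ)/def2-SVP in the gas phase that comes to 27.8 kcal/mol. Treating the soft vibrations separately leaves a barrier in free energy (low modes after Grimme, 1 atm) above the separated molecules at ωB97M-V/def2-TZVP//B3LYP-D3(BJ)/def2-SVP in the gas phase that comes to 29.8 kcal/mol.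

The level of theory is the remaining variable: with the saddle point and the minima on both sides kept as optimised at B3LYP-D3(BJ)/def2-SVP, the barrier in electronic energy above the separated molecules in the gas phase comes to 11.4 kcal/mol at B3LYP-D3(BJ)/def2-SVP, 9.0 kcal/mol at B3LYP-D3(BJ)/6-31G(d), 15.6 kcal/mol at M06-2X/6-31G(d), 14.8 kcal/mol at PBE0-D3(BJ)/def2-TZVP and 16.6 kcal/mol at ωB97M-V/def2-TZVP. Against the level of the geometry, going from B3LYP-D3(BJ)/def2-SVP to B3LYP-D3(BJ)/6-31G(d)//B3LYP-D3(BJ)/def2-SVP, in electronic energy in the gas phase, lowers the barrier, counted from the separated molecules, by 2.3 kcal/mol. For the next functional, going from B3LYP-D3(BJ)/def2-SVP to M06-2X/6-31G(d)//B3LYP-D3(BJ)/def2-SVP, in electronic energy in the gas phase, raises the barrier, counted from the separated molecules, by 4.3 kcal/mol. Finally, going from B3LYP-D3(BJ)/def2-SVP to PBE0-D3(BJ)/def2-TZVP//B3LYP-D3(BJ)/def2-SVP, in electronic energy in the gas phase, raises the barrier, counted from the separated molecules, by 3.4 kcal/mol.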